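The 1,3-dioxolan-2-yl member: `C/[C:3](C1OCCO1)=[S+:7]\[O-:5].FC(F)(F)[C:8]#[CH:6]>>C[C@@:3]1(C2OCCO2)[S:7][O:5][C:8](C(F)(F)F)=[CH:6]1`. The 4-chlorophenyl member: `C/[C:3](c1ccc(Cl)cc1)=[S+:7]\[O-:5].FC(F)(F)[C:8]#[CH:6]>>C[C@:3]1(c2ccc(Cl)cc2)[S:7][O:5][C:8](C(F)(F)F)=[CH:6]1`.

The two reactions shown share their class: either one, taken from left to right as drawn, is a 1,3-dipolar cycloaddition of a sulfine (a thiocarbonyl oxide) to an alkyne.

Single change between the two: the group on C3, a 1,3-dioxolan-2-yl ring in the 1,3-dioxolan-2-yl member and a 4-chlorophenyl ring in the 4-chlorophenyl member. Left-hand side, each member: two molecules. One is the sulfine, where C3 carries a methyl group and the changed group and is double-bonded to S7; S7 is drawn with a positive charge and is bonded to O5, drawn with a negative charge. The other is the alkyne, shared by both members: C6 bears a hydrogen, C8 bears a trifluoromethyl group, and C6-C8 is a triple bond. Right-hand side, each member: one molecule, with a five-membered ring of C3, S7, O5, C8 and C6, and no formal charges. New on the right: C3-C6 and O5-C8, so two bonds form. C3-S7 drops to a single bond. C6-C8 is drawn double on the right. No pair of atoms bonded on the left comes apart. Where the changed group sits: directly on C3 on each side, so on an atom whose bonds change. On the right, C3 is the ring carbon between S7 and C6.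

The same structures, optimised at B3LYP-D3(BJ)/def2-SVP, are used for both kinds of energy, and the harmonic frequencies come from that level; for both members the reaction energy is taken between the separate, relaxed molecules of the two sides, right-hand side less left-hand side; reaction energies are ranked with their signs, the more negative being the lower, and not ranked at 1.0 kcal/mol or less apart; the level B3LYP-D3(BJ)/def2-SVP and the gas phase are common to the four reaction energies; the zero-point-corrected energy of a molecule is its electronic energy together with what its harmonic vibrations hold at absolute zero.

In electronic energy the 1,3-dioxolan-2-yl member shows a reaction energy of -68.2 kcal/mol, the 4-chlorophenyl member one of -60.6 kcal/mol: the 1,3-dioxolan-2-yl member is lower in reaction energy by 7.6 kcal/mol.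

Taken in the zero-point-corrected energy, the reaction energy is -64.1 kcal/mol in the 1,3-dioxolan-2-yl member's case and -56.7 kcal/mol in the 4-chlorophenyl member's; the difference comes to 7.4 kcal/mol, and the lower value belongs to the 1,3-dioxolan-2-yl member.

The 4-chlorophenyl member's reaction energy less the 1,3-dioxolan-2-yl member's equals the energy of an exchange on paper, in which the 4-chlorophenyl member's reaction runs forwards and the 1,3-dioxolan-2-yl member's backwards.

On going from electronic energy to the zero-point-corrected energy the reaction energy of the 1,3-dioxolan-2-yl member shifts by +4.1 kcal/mol, the one of the 4-chlorophenyl member by +3.9 kcal/mol; the difference reads +7.6 kcal/mol in electronic energy and +7.4 kcal/mol in the zero-point-corrected energy and so changes by 0.2 kcal/mol.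

Within the class (566 counted pairs from 461 reactions), by size, reaction energies shift by 4.3 kcal/mol in the median and differences change by 0.2 kcal/mol; eight in ten differences change by no more than 0.3 kcal/mol; for the 435 pairs that can be ranked in electronic energy, the ranking in the zero-point-corrected energy is the same in 422, reversed in none and too close to call in 13; that count includes this pair.

On a further pair from this class, take the difference in the zero-point-corrected energy to be its value in electronic energy: within 0.3 kcal/mol of that value eight times out of ten; in 422 of the 435 ranked pairs the lower member stays the same; single reaction energies are shifted at least twice as much, 4.3 kcal/mol against 0.2 kcal/mol in the median; the counts compare one setting with the other and give no verdict on the harmonic treatment.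

Carried over unchanged, this pair's difference would be off by 0.2 kcal/mol, within the 0.3 kcal/mol allowed; the 1,3-dioxolan-2-yl member stays the lower member, in electronic energy and in the zero-point-corrected energy.

How often such an estimate holds was counted on some computed cases of the class; for further cases it may hold less often.

A basis as small as def2-SVP describes oxidised sulfur poorly. The electronic reaction energies are better taken from ωB97M-V/def2-TZVP, which on the same geometries gives -56.9 kcal/mol for the 1,3-dioxolan-2-yl member and -51.8 kcal/mol for the 4-chlorophenyl member.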